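The nitrone `CC/[CH:7]=[N+:9](/C)[O-:3]` carries an ethyl group on C7 and a methyl group on N9, and O3 completes its carbon-nitrogen-oxygen unit. The alkyne `COC(=O)C[C:5]#[CH:6]` has a hydrogen on its terminal carbon C6, while C5 bears a methylene group that links the triple bond to the ester group. The two partners combine to give `CC[C@@H:7]1[N:9](C)[O:3][C:5](CC(=O)OC)=[CH:6]1`. As drawn, from left to right, this step is a 1,3-dipolar cycloaddition of a nitrone to an alkyne. C7-C6 and O3-C5 are new bonds, closing a five-membered ring of C7, N9, O3, C5 and C6. C7-N9 drops to a single bond, and a carbon-carbon double bond remains in the ring.

The forecaster reasoned that the methylene insulated the ester group from the triple bond, and the ester should leave the orbital energies of the alkyne almost untouched. The forecaster judged both nitrone substituents weakly donating and the pairing unactivated. The barrier should therefore sit in the middle range, and the ethyl group next to C7 should push it up slightly. The forecaster reasoned that two new sigma bonds would replace one alkyne pi bond and the nitrone pi system, and it expected a strongly negative reaction energy. The weak nitrogen-oxygen single bond left in the ring should temper that release slightly.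

How high is the barrier, and what does that figure depend on? Unless something else is named, an energy here is an electronic energy at ωB97M-V/def2-TZVP on geometries from B3LYP-D3(BJ)/def2-SVP in the gas phase and a barrier is counted from the separated molecules. The calculation finds a 10.6 kcal/mol barrier at ωB97M-V/def2-TZVP//B3LYP-D3(BJ)/def2-SVP in the gas phase, in electronic energy, above the separated molecules. The blind forecast of 17.5 kcal/mol for the barrier in electronic energy above the separated molecules at ωB97M-V/def2-TZVP//B3LYP-D3(BJ)/def2-SVP in the gas phase lies 6.9 kcal/mol over the calculated value.

The kind of energy comes next. Zero-point energy enters with an 11.8 kcal/mol barrier at ωB97M-V/def2-TZVP//B3LYP-D3(BJ)/def2-SVP in the gas phase, in electronic energy with zero-point energy, above the separated molecules. Enthalpy brings an 11.2 kcal/mol barrier at ωB97M-V/def2-TZVP//B3LYP-D3(BJ)/def2-SVP in the gas phase, in enthalpy, above the separated molecules. Free energy then gives a 25.0 kcal/mol barrier at ωB97M-V/def2-TZVP//B3LYP-D3(BJ)/def2-SVP in the gas phase, in free energy (harmonic, 1 atm), above the separated molecules. The treatment of low modes after Grimme gives each vibration an entropy between that of a harmonic oscillator and that of a free rotor, closer to the rotor the softer the vibration, while zero-point energy and enthalpy stay harmonic. With that treatment the saddle point stands at a 25.7 kcal/mol barrier at ωB97M-V/def2-TZVP//B3LYP-D3(BJ)/def2-SVP in the gas phase, in free energy (low modes after Grimme, 1 atm), above the separated molecules. The molar standard state gives a 23.1 kcal/mol barrier at ωB97M-V/def2-TZVP//B3LYP-D3(BJ)/def2-SVP in the gas phase, in free energy (harmonic, 1 M), above the separated molecules. Combined with the Grimme treatment, it comes to a 23.8 kcal/mol barrier at ωB97M-V/def2-TZVP//B3LYP-D3(BJ)/def2-SVP in the gas phase, in free energy (low modes after Grimme, 1 M), above the separated molecules.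

The starting point of the count can also move, from the separated molecules to the complex that they form. That zero gives a 20.1 kcal/mol barrier at ωB97M-V/def2-TZVP//B3LYP-D3(BJ)/def2-SVP in the gas phase, in electronic energy, above the complex of the two partners. The corresponding molar free-energy figure is a 22.9 kcal/mol barrier at ωB97M-V/def2-TZVP//B3LYP-D3(BJ)/def2-SVP in the gas phase, in free energy (harmonic, 1 M), above the complex of the two partners.

The step ends in the ring product. The step has a -52.9 kcal/mol reaction energy at ωB97M-V/def2-TZVP//B3LYP-D3(BJ)/def2-SVP in the gas phase, in electronic energy, between the separate, relaxed molecules of the two sides. The blind forecast of -42.0 kcal/mol for the reaction energy in electronic energy between the separate, relaxed molecules of the two sides at ωB97M-V/def2-TZVP//B3LYP-D3(BJ)/def2-SVP in the gas phase lies 10.9 kcal/mol over the calculated value. The path has a -43.3 kcal/mol reaction energy at ωB97M-V/def2-TZVP//B3LYP-D3(BJ)/def2-SVP in the gas phase, in electronic energy, between the minima at the two ends of the path. The same path also has a -39.7 kcal/mol reaction energy at B3LYP-D3(BJ)/def2-SVP in the gas phase, in electronic energy, between the minima at the two ends of the path.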